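The first thought on seeing `CC[C:4](=[O:9])/[CH:5]=[C:1](/C)[O:2][C:6](=O)N(C)C>>CC/[C:4]([O:9][C:6](=O)N(C)C)=[CH:5]/[C:1](C)=[O:2]` is of a single group carried from one oxygen to another within one molecule. The step drawn here, read from left to right, is a 1,5-shift of an acyl group between the two oxygens of an enol ester of a 1,3-dicarbonyl compound. In the drawing on the left, C6 carries a carbonyl oxygen and a dimethylamino group and is bonded to O2, and O9 is the carbonyl oxygen on C4. In the drawing on the right, C6 is bonded to O9, and O2 is the carbonyl oxygen on C1. The atoms O2, C1, C5, C4 and O9 form a chain of five, with a methyl group on C1, a single hydrogen on C5 and an ethyl group on C4. No atom enters or leaves, so the two sides are isomers. The bond O9-C6 forms and the bond O2-C6 breaks. Along the chain, C4-C5 rises to a double bond and C1-O2 rises to a double bond, while O9-C4 drops to a single bond and C5-C1 drops to a single bond.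

The forecaster reasoned that both sides are enol esters of the same carbon skeleton. They would differ only in whether the ethyl or the methyl group sits on the enol carbon. The forecaster judged the driving force to be small, so the transition state should be central. The forecaster pictured O9 attacking C6 while the bond from C6 to O2 lengthens. C6 should become roughly tetrahedral with both oxygens partially bonded. The forecaster reasoned that the dimethylamino group donates into the carbonyl of C6, which would make C6 a poor electrophile. The forecaster argued that the lone pair on O9 belongs to a conjugated enone, so its nucleophilicity should be reduced, but this is mistaken: such conjugation makes a carbonyl oxygen more electron-rich, not less. On the forecaster's reasoning, both effects were expected to push the barrier above that of an ordinary acyl shift. The poor electrophile should also leave the partial bonds fairly long. The forecaster thought the difference between ethyl and methyl too small to bias the geometry. The breaking and forming distances should be nearly equal, with the forming one slightly longer.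

Energies need a convention: energies are given in electronic energy at PBE0-D3(BJ)/def2-TZVP//B3LYP-D3(BJ)/def2-SVP in the gas phase, unless something else is named, and a barrier is counted from the reactant at its lowest located minimum. For the two sides of the step, the calculation arrives at a reaction energy in electronic energy between the separate, relaxed molecules of the two sides at PBE0-D3(BJ)/def2-TZVP//B3LYP-D3(BJ)/def2-SVP in the gas phase that comes to 0.4 kcal/mol. The climb to the saddle point comes to a 21.2 kcal/mol barrier in electronic energy above the reactant at its lowest located minimum at PBE0-D3(BJ)/def2-TZVP//B3LYP-D3(BJ)/def2-SVP in the gas phase. The blind forecast of 30.0 kcal/mol for the barrier in electronic energy above the reactant at its lowest located minimum at PBE0-D3(BJ)/def2-TZVP//B3LYP-D3(BJ)/def2-SVP in the gas phase came out 8.8 kcal/mol too high.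

Next come the two bonds at the migrating carbon. For the forming bond, the calculation has O9-C6 measuring 1.40 Å at the product end of the path and O9-C6 measuring 1.76 Å at the transition state. The forecast of 2.00 Å for O9-C6 came out 0.24 Å too long. The breaking bond shows O2-C6 measuring 1.40 Å at the reactant end of the path and O2-C6 measuring 1.81 Å at the transition state. The forecast of 1.95 Å for O2-C6 came out 0.14 Å too long, which counts as a hit. Set side by side, O9-C6 at the transition state, 1.76 Å, is shorter than O2-C6, 1.81 Å.

A second measure of the saddle point needs its own convention: the bond orders are of Wiberg's kind, in the IAO basis and the charges are IAO charges, at B3LYP-D3(BJ)/def2-SVP. The two bonds at the migrating carbon carry an O9-C6 bond order of 0.45 at the transition state and an O2-C6 bond order of 0.41. Within the carbon chain the optimised structure has a C4-C5 bond order of 1.37 and a C5-C1 bond order of 1.33. The carbon-oxygen bonds of the chain stand at a C1-O2 bond order of 1.43 and an O9-C4 bond order of 1.39.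

What do the atoms of the moving link carry? The migrating carbon has a charge of 0.57 e on C6 at the reactant end of the path and a charge of 0.59 e on C6 at the transition state. The oxygen that receives it has a charge of -0.45 e on O9 at the reactant end of the path and a charge of -0.41 e on O9 at the transition state. The oxygen that releases it has a charge of -0.34 e on O2 at the reactant end of the path and a charge of -0.40 e on O2 at the transition state.

What remains is the form of the path and the place of the saddle point on it. The path runs in one stage. How far have the two bonds come? O9-C6 has made 48% of its change in bond order at the transition state, and O2-C6 has made 57% of its change in bond order. On average the two forming and breaking bonds stand at 52% of their change in bond order. The blind forecast that the transition state would be central holds: the saddle point is central.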